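`C[C:9]1=[C:6](C)[C@@H:4](C)[C:2]1=O`

Bonds to sort out: C2-C4 breaks, C2-C9 rises to a double bond, C6-C4 rises to a double bond, and C9-C6 drops to a single bond. The whole reaction, with the labels on, is `C[C:9]1=[C:6](C)[C@@H:4](C)[C:2]1=O>>C[C:9](/[C:6](C)=[CH:4]/C)=[C:2]=O`.

Now the reactant, `CC1=C(C)[C@@H](C)C1=O`. It is a four-membered all-carbon ring with a ketone in it and one ring double bond. Going round it with labels, `C[C:9]1=[C:6](C)[C@@H:4](C)[C:2]1=O`: C2 is the carbonyl carbon, joined to C9 and C4 and carrying the oxygen. C9 and C6 are the two alkene carbons, and each carries one methyl group. C4 is the saturated ring carbon, lying between C6 and C2. It carries one methyl group and one hydrogen, and it is the only stereocentre in the molecule.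

So the bond that goes links the carbonyl carbon to the one saturated ring carbon. Next to it stand the oxygen on C2 and the methyl group and hydrogen on C4. The methyl groups on C9 and C6 are one atom away from that bond.

Note for later: no atom gets a new neighbour here. Every other bond on the list already joins the same two atoms in the reactant.

The product, `C/C=C(\C)C(C)=C=O`, is an isomer of the reactant and an open chain with no ring left. With labels it is `C[C:9](/[C:6](C)=[CH:4]/C)=[C:2]=O`. Reading along the chain: the oxygen is double-bonded to C2, C2 is double-bonded to C9, C9 is singly bonded to C6, and C6 is double-bonded to C4. So C2 now carries only the oxygen and C9, a cumulated carbon-carbon-oxygen unit. The methyl group on C9 stays on C9, now at the inner end of that unit. The methyl group on C6 stays on C6. C4 is now the terminal alkene carbon of the chain, still with its methyl group and its hydrogen, and it is no longer a stereocentre.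

A card of this reaction's class is counted over 42 reactions that we have computed ourselves, each with a path that joins its two ends; each is, as drawn, an electrocyclic ring opening of a cyclobutenone to a vinylketene; all of them have an alkyl group as their varied group. A barrier counts from the minimum at the reactant end of the path; all energies are electronic, at ωB97M-V/def2-TZVP//B3LYP-D3(BJ)/def2-SVP in the gas phase. From 25.0 kcal/mol to 33.3 kcal/mol run the middle eight tenths of the card's barriers; the median of all is 29.1 kcal/mol. The card's test on itself: each member is left out in turn and given the median of the others; the mean absolute error is 2.5 kcal/mol, and 48% of the estimates lie within two kcal/mol. The card's estimate for this reaction, made without it, comes to 29.1 kcal/mol. Its calculated barrier is 31.0 kcal/mol. Among the card's barriers this one lies inside the span that holds eight of ten. The estimate is 1.9 kcal/mol too low; this miss is smaller than the card's mean error, 2.5 kcal/mol. At the saddle point, for C2-C4 eight of ten of the card's reactions have 2.09 Å to 2.19 Å, the card estimates 2.11 Å, and the calculation gives 2.13 Å. Judged by how far the bond changes have come, the transition state is central.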